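The reaction as drawn is `C[N:2](C)Cc1ccco1.C[CH2:4][Br:8]>>C[N+:2](C)(Cc1ccco1)[CH2:4]C.[Br-:8]`. On the left, N2 carries two methyl groups and a methylene group that links it to a furan ring, and C4 carries a methyl group and Br8. The furan is a five-membered ring with one oxygen atom. Neither molecule on the left bears a formal charge, whereas on the right N2 bears a positive charge and Br8 stands alone as a bromide anion. The step drawn here, read from left to right, is a Menshutkin reaction (an amine with an alkyl halide). The new bond N2-C4 forms, and C4-Br8 breaks in the same step.

From the structures alone, the forecaster pictured charge separation developing along the way. The forecaster reasoned that the amine would be slightly less nucleophilic than a simple trialkylamine. It expected the methyl group beside C4 to add a little to the barrier. The forecaster thought that bromide would be a good leaving group, and that the continuum would solvate it well and keep the barrier in check. For the reaction energy, the forecaster reasoned that stabilisation of the separated ions by the continuum would roughly offset the intrinsic cost of charge separation, and that a net release would remain.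

The question now is how high the saddle point stands. Energies are given in electronic energy at ωB97M-V/def2-TZVP//B3LYP-D3(BJ)/ma-def2-SVP (with p functions on hydrogen) in a conductor-like polarizable continuum model of acetonitrile, unless something else is named, and a barrier is counted from the separated molecules; the geometries were optimised in that medium too. The calculation arrives at a barrier in electronic energy above the separated molecules at ωB97M-V/def2-TZVP//B3LYP-D3(BJ)/ma-def2-SVP (with p functions on hydrogen) in a conductor-like polarizable continuum model of acetonitrile that comes to 12.5 kcal/mol. The blind forecast of 22.0 kcal/mol for the barrier in electronic energy above the separated molecules at ωB97M-V/def2-TZVP//B3LYP-D3(BJ)/ma-def2-SVP (with p functions on hydrogen) in a conductor-like polarizable continuum model of acetonitrile came out 9.5 kcal/mol too high.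

The structures can stay fixed while the energy is evaluated anew at other levels. On the geometries optimised at B3LYP-D3(BJ)/ma-def2-SVP (with p functions on hydrogen), the saddle point's and those of the minima on both sides, the barrier in electronic energy above the separated molecules in a conductor-like polarizable continuum model of acetonitrile comes to 6.3 kcal/mol at B3LYP-D3(BJ)/ma-def2-SVP (with p functions on hydrogen), 7.6 kcal/mol at B3LYP-D3(BJ)/def2-TZVP, 12.3 kcal/mol at M06-2X/def2-TZVP, 12.4 kcal/mol at ωB97X-D/def2-TZVP and 12.5 kcal/mol at ωB97M-V/def2-TZVP.

The continuum is the next thing to vary on those same structures, with the gas phase as the reference. Going from the gas phase to a conductor-like polarizable continuum model of acetonitrile at B3LYP-D3(BJ)/ma-def2-SVP (with p functions on hydrogen), both on the geometries optimised in a conductor-like polarizable continuum model of acetonitrile, in electronic energy, lowers the barrier, counted from the separated molecules, by 7.2 kcal/mol. A second medium enters the comparison here: going from the gas phase to a conductor-like polarizable continuum model of dichloromethane at B3LYP-D3(BJ)/ma-def2-SVP (with p functions on hydrogen), both on the geometries optimised in a conductor-like polarizable continuum model of acetonitrile, in electronic energy, lowers the barrier, counted from the separated molecules, by 6.3 kcal/mol. And for a third, going from the gas phase to a conductor-like polarizable continuum model of water at B3LYP-D3(BJ)/ma-def2-SVP (with p functions on hydrogen), both on the geometries optimised in a conductor-like polarizable continuum model of acetonitrile, in electronic energy, lowers the barrier, counted from the separated molecules, by 7.4 kcal/mol.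

What remains is where the step leads. The path ends with a reaction energy of -27.1 kcal/mol in electronic energy between the minima at the two ends of the path at ωB97M-V/def2-TZVP//B3LYP-D3(BJ)/ma-def2-SVP (with p functions on hydrogen) in a conductor-like polarizable continuum model of acetonitrile. The geometry's own level returns a reaction energy of -28.7 kcal/mol in electronic energy between the minima at the two ends of the path at B3LYP-D3(BJ)/ma-def2-SVP (with p functions on hydrogen) in a conductor-like polarizable continuum model of acetonitrile. The step carries a reaction energy of -23.3 kcal/mol in electronic energy between the separate, relaxed molecules of the two sides at ωB97M-V/def2-TZVP//B3LYP-D3(BJ)/ma-def2-SVP (with p functions on hydrogen) in a conductor-like polarizable continuum model of acetonitrile. The blind forecast of -10.0 kcal/mol for the reaction energy in electronic energy between the separate, relaxed molecules of the two sides at ωB97M-V/def2-TZVP//B3LYP-D3(BJ)/ma-def2-SVP (with p functions on hydrogen) in a conductor-like polarizable continuum model of acetonitrile came out 13.3 kcal/mol too high.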